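Read by its labels, `C=C[N:9]=[N+:6]=[N-:4].CCC/[CH:7]=[CH:1]\C>>C=C[N:9]1[N:6]=[N:4][C@H:1](C)[C@@H:7]1CCC` asks for two new bonds: N9-C7 and N4-C1. On the azide side, N9 carries the vinyl group and is the nitrogen that ends up joined to C7, N4 is the terminal nitrogen, and N6 is the central one between them. On the alkene side, C7 carries the propyl chain and C1 the methyl group, and these two carbons are joined by a double bond. As drawn, no bond breaks outright: C7-C1 drops to a single bond, and N9-N6 drops to a single bond. The link between N6 and N4 is drawn as a double bond on both sides of the arrow. The product as drawn holds a five-membered ring of three nitrogens and two carbons, with the vinyl group on one ring nitrogen and with the methyl group and the propyl chain on the two ring carbons.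

The step drawn here, read from left to right, is a 1,3-dipolar cycloaddition of an azide to an alkene.

The drawing leaves open how the energy runs along the path, where the transition state comes, and how far the forming bonds have got there. The path is followed here from the reactant end to the product end. What follows is electronic energy at B3LYP-D3(BJ)/def2-SVP in the gas phase, with each barrier counted from the complex of the two partners, wherever nothing else is named. The bond orders are of Wiberg's kind, in the IAO basis.

The pairs to watch are N9 with C7 and N4 with C1. Once 4% of the stretch of the path in which the bonds change lies behind, the electronic energy at B3LYP-D3(BJ)/def2-SVP in the gas phase has come to 10.5 kcal/mol above the complex of the two partners; N9-C7 measures 2.53 Å (bond order 0.06), N4-C1 measures 2.60 Å (0.06).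

Where on the way does the transition state lie? The transition state comes at 43% of the stretch of the path in which the bonds change. How high does it stand? Computed, the climb comes out as a barrier of 18.3 kcal/mol at B3LYP-D3(BJ)/def2-SVP in the gas phase, in electronic energy, above the complex of the two partners. Beside it, the calculation also has a barrier of 23.8 kcal/mol at ωB97M-V/def2-TZVP//B3LYP-D3(BJ)/def2-SVP in the gas phase, in electronic energy, above the complex of the two partners. How far have N9-C7 and N4-C1 changed at that point? At the transition state the two forming bonds stand, on average, at 34% of their change in bond order; under 40% counts as early and over 60% as late, so it is early; the per cent of the stretch measures something else, the place on the way. Along the path the bonds change in one stage.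

Now the same two pairs again, N9 with C7 and N4 with C1, on the product side of the saddle point. Once 74% of the stretch of the path in which the bonds change lies behind, the electronic energy at B3LYP-D3(BJ)/def2-SVP in the gas phase has come to 7.2 kcal/mol above the complex of the two partners; N9-C7 measures 1.92 Å (bond order 0.65), N4-C1 measures 1.73 Å (0.78).

At 74% of that stretch the path is not yet at its end: the energy there lies 30.1 kcal/mol above the minimum at the product end of the path. The calculation gives a -22.9 kcal/mol reaction energy at B3LYP-D3(BJ)/def2-SVP in the gas phase, in electronic energy, between the minima at the two ends of the path.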